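`c1c(c(ccc1/C=[CH:8]/[C:3](=O)[N:9]1[CH2:4][CH2:7][NH:5][C@H:2]([CH2:6]1)[C:1](N(C)C)=O)Sc1ccccc1C(C)C)[N+](=O)[O-]`

I start with the rings. Two benzene rings hang on one sulfur atom. The first carries an isopropyl group beside the sulfur. The second carries a nitro group beside the sulfur and, across the ring from it, an alkene arm. That arm runs through C8 to the carbonyl carbon C3, and C3 bonds to N9 of a piperazine ring. Here is the molecule: `c1c(c(ccc1/C=[CH:8]/[C:3](=O)[N:9]1[CH2:4][CH2:7][NH:5][C@H:2]([CH2:6]1)[C:1](N(C)C)=O)Sc1ccccc1C(C)C)[N+](=O)[O-]`

I follow the moving part: C4-C7-N5-C2-C6-N9. Those are the six ring atoms of the piperazine, and the benzene rings stay out of the list. I keep the labels straight. C4 and C6 flank N9. C7 and C2 flank N5. H5 sits on N5, and C1, the carbonyl of a dimethylamide, sits on C2. The step is a piperazine ring leaving its chair. The chair is the one in which H5 on N5 is axial and C1 on C2 is equatorial. From the chair the ring moves to a boat-like form. The energies and geometries come from a neural network potential, OrbMol v2.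

The forecaster began with the two different nitrogens: N9, acylated at C3, was taken to be almost planar with its lone pair delocalised into the carbonyl, and that flattened the chair at that end and cut the torsional cost there. It reasoned that the amide plane would stay intact, with the distortion taken up at C4-C7 and C2-C6 and by pyramidalisation changes at N5, while the cinnamoyl arm and the aryl sulfide stayed remote spectators. N5, a secondary amine, seemed able to invert or tilt cheaply, which softened the path further and put the barrier somewhat below that of a carbocycle. The dimethylcarboxamide on C2 was judged to reach a pseudo-equatorial place in the twist form and to add only a modest penalty through eclipsing with N5 and C6. The forecaster also thought that the contact between H5 and the C1 carbonyl oxygen might survive or even improve, offsetting some of that cost. It concluded that the twist-boat lay a moderate distance above the chair, less than in a simple carbocycle, thanks to the flattened amide nitrogen and the possible hydrogen bond.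

I set the calculation beside that forecast now. Values are gas-phase electronic energy, counted from the starting minimum. I read off a 7.8 kcal/mol barrier. The barrier comes from one starting conformer. The guess for the barrier, 9.0 kcal/mol, ended up 1.2 kcal/mol too high. The end lies 6.0 kcal/mol above the start. For end minus start the forecast stood at 4.5 kcal/mol, 1.5 kcal/mol too low. The same profile holds a return barrier of 1.8 kcal/mol. The potential was built to copy ωB97M-V with def2-TZVPD. Two checks on the amide end remain. At the transition state the total of the bond angles around N9 comes to 360°; it is about 355° in the chair and about 360° in the boat-like form. The tilt about C3-N9, counted from flat, measures about 5° at the saddle. The step stops short of the inverted chair, which was not calculated.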